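`C=[N:9]/C=[C:7]1/C[C:8]1(C)[CH3:4]`

Two bonds have to break and one has to form. C4-H4 breaks, C8-C7 breaks, and N9-H4 forms. The whole change reads `C=[N:9]/C=[C:7]1/C[C:8]1(C)[CH3:4]>>C=[NH+:9]/C=[C-:7]\C[C:8](C)=[CH2:4]`.

What does the starting structure `C=[N:9]/C=[C:7]1/C[C:8]1(C)[CH3:4]` offer for this? It holds a three-membered ring. C8 is a ring atom that carries two methyl groups, and C4 is the carbon of one of them. C7 is the ring atom joined by a double bond to the carbon outside the ring, and that carbon is bonded to N9. N9 in turn is doubly bonded to a terminal methylene group.

What is left once these bonds have changed? In `C=[NH+:9]/C=[C-:7]\C[C:8](=[CH2:4])C` the ring is gone. The former H4 now stands on N9, which bears a formal positive charge, and C7 bears a formal negative charge. C8-C4 rises to a double bond, so C4 ends as a methylene end, with the other methyl group still on C8. The ring methylene that joined C7 and C8 remains as the only link between them.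

How high is the saddle point of such a step, and how much does the answer depend on the level chosen? A convention is needed before any energy is named: what follows is electronic energy at B3LYP-D3(BJ)/def2-SVP in the gas phase wherever nothing else is named, with each barrier counted from the minimum at the reactant end of the path. The saddle point and the minima on both sides were optimised at that level, and every other level is a single point on those geometries.

With these structures the calculation yields a 69.4 kcal/mol barrier in electronic energy above the minimum at the reactant end of the path at B3LYP-D3(BJ)/def2-SVP in the gas phase. The product end of the path is reached with a reaction energy of 52.9 kcal/mol in electronic energy between the minima at the two ends of the path at B3LYP-D3(BJ)/def2-SVP in the gas phase.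

What part does the dispersion term play? Leaving it out gives a 71.3 kcal/mol barrier in electronic energy above the minimum at the reactant end of the path at B3LYP/def2-SVP//B3LYP-D3(BJ)/def2-SVP in the gas phase. Seen from the other side, at B3LYP-D3(BJ)/def2-SVP, in electronic energy, the D3(BJ) dispersion term lowers the barrier, counted from the minimum at the reactant end of the path, by 1.9 kcal/mol. The two ends of the path are then separated by a reaction energy of 54.6 kcal/mol in electronic energy between the minima at the two ends of the path at B3LYP/def2-SVP//B3LYP-D3(BJ)/def2-SVP in the gas phase.

What does the next level say? The single points there lead to a 78.7 kcal/mol barrier in electronic energy above the minimum at the reactant end of the path at M06-2X/def2-TZVP//B3LYP-D3(BJ)/def2-SVP in the gas phase. As for the shift, going from B3LYP-D3(BJ)/def2-SVP to M06-2X/def2-TZVP//B3LYP-D3(BJ)/def2-SVP, in electronic energy in the gas phase, raises the barrier, counted from the minimum at the reactant end of the path, by 9.3 kcal/mol. For the step as a whole this level has a reaction energy of 57.5 kcal/mol in electronic energy between the minima at the two ends of the path at M06-2X/def2-TZVP//B3LYP-D3(BJ)/def2-SVP in the gas phase.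

One level remains. Here the computed result is a 77.8 kcal/mol barrier in electronic energy above the minimum at the reactant end of the path at ωB97M-V/def2-TZVP//B3LYP-D3(BJ)/def2-SVP in the gas phase, with a reaction energy of 56.2 kcal/mol in electronic energy between the minima at the two ends of the path at ωB97M-V/def2-TZVP//B3LYP-D3(BJ)/def2-SVP in the gas phase. Against the geometry's own level, going from B3LYP-D3(BJ)/def2-SVP to ωB97M-V/def2-TZVP//B3LYP-D3(BJ)/def2-SVP, in electronic energy in the gas phase, raises the barrier, counted from the minimum at the reactant end of the path, by 8.4 kcal/mol.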